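Question: for the reaction `COC(=O)[C:3](/[CH:6]=[N:7]/Cc1ccccc1)=[N+:9]=[N-:4]>>COC(=O)[c:3]1[cH:6][n:7](Cc2ccccc2)[n:4][n:9]1`, which bonds must be made and broken, and what does the barrier of this step say about a next step of its class? The step drawn here, read from left to right, is a ring closure of an alpha-diazoimine to a 1,2,3-triazole. One bond has to be made, N7-N4, and no bond is broken outright. The new bond joins the imine nitrogen N7 to the terminal nitrogen N4 of the diazo group. In a Kekulé drawing of the ring, C6-C3 rises to a double bond, and N7-C6 and C3-N9 each drop to a single bond.

The reactant is an open chain. Its carbon C3 is the diazo carbon: it carries the methyl ester group, is doubly bonded to N9 and is singly bonded to C6. N9 bears the formal positive charge and is doubly bonded to N4, which bears the formal negative charge. C6 is the imine carbon; it carries one hydrogen and is doubly bonded to N7, and N7 carries the benzyl group.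

New in the product is a five-membered triazole ring made up of C3, C6, N7, N4 and N9, and the formal charges are gone. In that ring C3 bears the ester group, C6 its hydrogen and N7 the benzyl group, while N4 and N9 bear no substituent.

Both barriers are electronic energies in the gas phase, counted from the reactant at its lowest located minimum, on geometries from B3LYP-D3(BJ)/def2-SVP. This step's barrier reads 7.3 kcal/mol at B3LYP-D3(BJ)/def2-SVP and 7.6 kcal/mol at B3LYP-D3(BJ)/def2-TZVP, a move by +0.3 kcal/mol. That move has a median of +1.0 kcal/mol in its class (80 steps computed alike) and runs from +0.5 kcal/mol to +1.3 kcal/mol in eight of ten: this step lies under the lower end of that span. The barrier at B3LYP-D3(BJ)/def2-TZVP of a next step computed alike is estimated by its barrier at B3LYP-D3(BJ)/def2-SVP with the class's median added, give or take 0.5 kcal/mol: eight of ten or more of the counted steps lay inside. With nothing added this step's barriers at B3LYP-D3(BJ)/def2-SVP and at B3LYP-D3(BJ)/def2-TZVP lie 0.3 kcal/mol apart; once the median is added the distance is 0.7 kcal/mol (the sum: 8.3 kcal/mol): outside the allowance; here the barrier at B3LYP-D3(BJ)/def2-SVP taken as it is lies nearer than the sum. This step belongs to the 80 steps counted.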